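`C[C:5](C)([C:1]#[N:3])[B:7](c1ccco1)c1ccco1`

I start with what is drawn. C5 carries two methyl groups, the cyano group and boron. The cyano group is C1-N3, bonded to C5 through C1. Boron, B7, carries two furyl rings and sits on C5. The reaction as drawn is `C[C:5](C)([C:1]#[N:3])[B:7](c1ccco1)c1ccco1>>C[C:5](C)=[C:1]=[N:3][B:7](c1ccco1)c1ccco1`. B7-N3 forms and B7-C5 breaks. C5-C1 rises to a double bond. C1-N3 goes from a triple bond to a double bond.

As drawn, from left to right, this step is a 1,3 shift of boron from carbon to nitrogen in alpha-boryl nitriles.

How high should this be from the structures alone? The forecaster reasoned that the empty orbital on boron would accept the nitrogen lone pair. It reasoned that the furyl rings would donate into that orbital and raise the barrier a little. The forecaster expected the two methyl groups on C5 to weaken the carbon-boron bond. It expected them to stabilize the doubly bonded carbon of the product as well. The forecaster argued that the nitrogen lone pair would have to tilt to reach boron. The linear cyano group should need real distortion on the way up.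

What about the end of the step? The forecaster reasoned that the new boron-nitrogen bond would roughly balance the lost nitrile triple bond. It thought that bond would be stronger than the carbon-boron bond it replaced. It also expected relief at the quaternary carbon. The net should be slightly downhill.

Now I need a convention. Unless something else is named, barriers are counted from the reactant at its lowest located minimum and given in electronic energy, in the gas phase, at ωB97M-V/def2-TZVP//B3LYP-D3(BJ)/def2-SVP.

So how high is the climb? The calculation finds a barrier of 26.2 kcal/mol at ωB97M-V/def2-TZVP//B3LYP-D3(BJ)/def2-SVP in the gas phase, in electronic energy, above the reactant at its lowest located minimum. The blind forecast of 26.0 kcal/mol for the barrier in electronic energy above the reactant at its lowest located minimum at ωB97M-V/def2-TZVP//B3LYP-D3(BJ)/def2-SVP in the gas phase turned out 0.2 kcal/mol too low, which counts as a hit.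

Where else can the count start? The path has its own minimum at the reactant end. From that start I get a barrier of 26.2 kcal/mol at ωB97M-V/def2-TZVP//B3LYP-D3(BJ)/def2-SVP in the gas phase, in electronic energy, above the minimum at the reactant end of the path.

Next I keep the structures and swap the level. One set of structures, the saddle point and the minima on both sides as optimised at B3LYP-D3(BJ)/def2-SVP, gives a barrier in electronic energy above the reactant at its lowest located minimum in the gas phase of 28.4 kcal/mol at B3LYP-D3(BJ)/def2-SVP, 25.6 kcal/mol at M06-2X/6-311+G(d,p), 24.9 kcal/mol at M06-2X/def2-TZVP, 23.5 kcal/mol at PBE0-D3(BJ)/def2-SVP and 26.2 kcal/mol at ωB97M-V/def2-TZVP.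

I compare each new level with the level of the geometry. In electronic energy in the gas phase, the change from B3LYP-D3(BJ)/def2-SVP to M06-2X/6-311+G(d,p)//B3LYP-D3(BJ)/def2-SVP lowers the barrier, counted from the reactant at its lowest located minimum, by 2.8 kcal/mol. With the other basis set, in electronic energy in the gas phase, the change from B3LYP-D3(BJ)/def2-SVP to M06-2X/def2-TZVP//B3LYP-D3(BJ)/def2-SVP lowers the barrier, counted from the reactant at its lowest located minimum, by 3.5 kcal/mol. The remaining comparison is this one: in electronic energy in the gas phase, the change from B3LYP-D3(BJ)/def2-SVP to PBE0-D3(BJ)/def2-SVP//B3LYP-D3(BJ)/def2-SVP lowers the barrier, counted from the reactant at its lowest located minimum, by 4.9 kcal/mol.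

Last come the continuum media. I take the polar one: at B3LYP-D3(BJ)/def2-SVP, in electronic energy, a conductor-like polarizable continuum model of acetonitrile in place of the gas phase moves the barrier, counted from the reactant at its lowest located minimum, by 0.5 kcal/mol: the two values count as about the same, and at B3LYP-D3(BJ)/def2-SVP, in electronic energy, the SMD (solvation model based on density) continuum model of acetonitrile in place of the gas phase moves the barrier, counted from the reactant at its lowest located minimum, by 0.4 kcal/mol: the two values count as about the same. Then I take the other one: at B3LYP-D3(BJ)/def2-SVP, in electronic energy, a conductor-like polarizable continuum model of toluene in place of the gas phase moves the barrier, counted from the reactant at its lowest located minimum, by 0.3 kcal/mol: the two values count as about the same, and at B3LYP-D3(BJ)/def2-SVP, in electronic energy, the SMD (solvation model based on density) continuum model of toluene in place of the gas phase moves the barrier, counted from the reactant at its lowest located minimum, by 0.6 kcal/mol: the two values count as about the same.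

I finish where the step leads. The step ends with a 1.4 kcal/mol reaction energy at ωB97M-V/def2-TZVP//B3LYP-D3(BJ)/def2-SVP in the gas phase, in electronic energy, between the minima at the two ends of the path. It also has a 1.4 kcal/mol reaction energy at ωB97M-V/def2-TZVP//B3LYP-D3(BJ)/def2-SVP in the gas phase, in electronic energy, between the reactant and the product, each at its lowest located minimum. The geometry's own level gives a -6.5 kcal/mol reaction energy at B3LYP-D3(BJ)/def2-SVP in the gas phase, in electronic energy, between the minima at the two ends of the path. The blind forecast of -3.0 kcal/mol for the reaction energy in electronic energy between the reactant and the product, each at its lowest located minimum at ωB97M-V/def2-TZVP//B3LYP-D3(BJ)/def2-SVP in the gas phase turned out 4.4 kcal/mol too low.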